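`F[C:5]1=[CH:1][CH2:6]C[CH2:4]1`

Fluorine sits on C5, a ring carbon bonded to C4 and doubly bonded to C1, in the reaction as drawn: `F[C:5]1=[CH:1][CH2:6]C[CH2:4]1>>F[C:5]1=[CH:4]C[CH:6]=[CH:1]1.[H][H]`. The step drawn here, read from left to right, is a loss of dihydrogen from a five-membered ring (a 1,4-elimination across the ring).

What is the starting molecule? It is `F[C:5]1=[CH:1][CH2:6]C[CH2:4]1`, a fluorocyclopentene: a five-membered carbon ring with one double bond, between C5 and C1. C5 bears the fluorine and C1 bears one hydrogen. C1 is bonded to C6, and C5 is bonded to C4. C6 and C4 are both methylene carbons. One of the two hydrogens on C6 is H6, and one of the two on C4 is H4. A third methylene carbon, unlabelled, links C6 to C4, and none of its bonds changes.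

Which bonds to hydrogen are lost? There are two of them: H6-C6 breaks and C4-H4 breaks. The hydrogens come from two different ring carbons, with the unlabelled methylene carbon between those carbons.

Which bond forms? H6-H4 forms, and this new bond joins the two hydrogens into `[H][H]`. It is the one bond in the step between atoms that were unbonded in the reactant.

What becomes of the ring? Its five carbons stay bonded in the same sequence. C6-C1 rises to a double bond, C5-C4 rises to a double bond, and C1-C5 drops to a single bond. The product `F[C:5]1=[CH:4]C[CH:6]=[CH:1]1` is a fluorocyclopentadiene in which C6 and C4 each bear one hydrogen, and the fluorine remains on C5.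

Counted from the reactant at its lowest located minimum: electronic energies, gas phase, geometries from B3LYP-D3(BJ)/def2-SVP throughout. This step's barrier is 62.2 kcal/mol at B3LYP-D3(BJ)/def2-SVP and 66.0 kcal/mol at ωB97M-V/def2-TZVP: it moves by +3.8 kcal/mol. Its class, 149 steps computed alike, has a median of +2.8 kcal/mol for that change, with eight of ten from +2.2 kcal/mol to +3.6 kcal/mol: this step lies over the upper end of that span. A next step of this class computed alike: its barrier at B3LYP-D3(BJ)/def2-SVP plus the class's median, give or take 0.8 kcal/mol, is what to expect at ωB97M-V/def2-TZVP: it held in eight of ten or more of these steps. On this step itself 62.2 kcal/mol with the median added gives 65.0 kcal/mol, 1.0 kcal/mol from the 66.0 kcal/mol at ωB97M-V/def2-TZVP: outside that allowance.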